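`C/[CH:6]=[CH:3]\[CH:4]=[CH2:2].CS(=O)(=O)/[CH:1]=[CH:5]/C`

I start with the ring. Six carbon atoms take part: C1, C2, C4, C3, C6 and C5. At the saddle point these reacting atoms form a ring of six, and its shape is endo.

Now the molecules. One is the diene `C/[CH:6]=[CH:3]\[CH:4]=[CH2:2]`. It has a methylene end, C2, and a methyl group on C6. The other is the alkene `CS(=O)(=O)/[CH:1]=[CH:5]/C`. C1 bears the methylsulfonyl group. C5 bears a methyl group. I read the ends. C2 meets C1. C6 meets C5.

I commit to the bond changes. C2-C1 forms. C6-C5 forms. That makes two new bonds. Inside the diene, C4-C3 rises to a double bond. C2-C4 drops to a single bond. C3-C6 drops to a single bond. In the alkene, C1-C5 drops to a single bond. Nothing breaks outright. The product is `CS(=O)(=O)[C@@H:1]1[CH2:2][CH:4]=[CH:3][C@@H:6](C)[C@H:5]1C`, a cyclohexene with the sulfonyl group on C1 and methyl groups on C5 and C6.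

The structures tell me no more. The saddle point and the minima on both sides were optimised at B3LYP-D3(BJ)/def2-SVP. All other levels are single points on those geometries. What is open? How high is the barrier at the geometry's own level? What does each other level make of the same saddle point? How much energy does ring closure set free? What does the dispersion term do?

I need a convention before any energy: unless something else is named, an energy here is an electronic energy at B3LYP-D3(BJ)/def2-SVP in the gas phase, and a barrier is counted from the separated molecules.

The barriers come next, and I take the levels name by name. For this step, on the geometries optimised at B3LYP-D3(BJ)/def2-SVP, the saddle point's and those of the minima on both sides, the barrier in electronic energy above the separated molecules in the gas phase comes to 16.4 kcal/mol at B3LYP-D3(BJ)/def2-SVP, 30.7 kcal/mol at B3LYP/def2-SVP, 24.1 kcal/mol at M06-2X/def2-TZVP, 15.5 kcal/mol at PBE0-D3(BJ)/def2-SVP and 25.1 kcal/mol at ωB97M-V/def2-TZVP.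

Now the reaction energies, in the same order. The geometry's own level yields a -47.1 kcal/mol reaction energy in electronic energy between the separate, relaxed molecules of the two sides at B3LYP-D3(BJ)/def2-SVP in the gas phase. With the dispersion term left off I find a -34.5 kcal/mol reaction energy in electronic energy between the separate, relaxed molecules of the two sides at B3LYP/def2-SVP//B3LYP-D3(BJ)/def2-SVP in the gas phase. Next comes a -43.2 kcal/mol reaction energy in electronic energy between the separate, relaxed molecules of the two sides at M06-2X/def2-TZVP//B3LYP-D3(BJ)/def2-SVP in the gas phase. Then there is a -56.1 kcal/mol reaction energy in electronic energy between the separate, relaxed molecules of the two sides at PBE0-D3(BJ)/def2-SVP//B3LYP-D3(BJ)/def2-SVP in the gas phase. The list closes with a -45.2 kcal/mol reaction energy in electronic energy between the separate, relaxed molecules of the two sides at ωB97M-V/def2-TZVP//B3LYP-D3(BJ)/def2-SVP in the gas phase.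

Now the shifts against the geometry's own level. As for the dispersion term, at B3LYP-D3(BJ)/def2-SVP, in electronic energy, the D3(BJ) dispersion term lowers the barrier, counted from the separated molecules, by 14.3 kcal/mol. Set against B3LYP-D3(BJ)/def2-SVP, M06-2X/def2-TZVP//B3LYP-D3(BJ)/def2-SVP raises the barrier, counted from the separated molecules, by 7.7 kcal/mol, both in electronic energy in the gas phase. Set against B3LYP-D3(BJ)/def2-SVP, PBE0-D3(BJ)/def2-SVP//B3LYP-D3(BJ)/def2-SVP moves the barrier, counted from the separated molecules, by 0.9 kcal/mol, which counts as about the same, both in electronic energy in the gas phase. Set against B3LYP-D3(BJ)/def2-SVP, ωB97M-V/def2-TZVP//B3LYP-D3(BJ)/def2-SVP raises the barrier, counted from the separated molecules, by 8.7 kcal/mol, both in electronic energy in the gas phase.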